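`[N:8]1([C:7](=[S:2])COCc2ccncc2)[CH2:4][CH2:1][CH:6]([CH2:5][CH2:3]1)[c:9]1ccc(F)cc1Cl`

The part that moves is the ring C1-C4-N8-C3-C5-C6 of this molecule: `[N:8]1([C:7](=[S:2])COCc2ccncc2)[CH2:4][CH2:1][CH:6]([CH2:5][CH2:3]1)[c:9]1ccc(F)cc1Cl`. The motion is a piperidine ring moving out of its chair. N8 carries the thiocarbonyl carbon C7, which holds S2 and a side chain ending in a pyridine ring, while C6 carries a chlorofluorophenyl ring through C9. The neural network potential OrbMol v2 supplied both energies and geometries.

The forecaster began at N8, reasoning that its lone pair was shared with the carbon-sulfur double bond at C7, which kept the nitrogen nearly planar and the thioamide unit flat throughout the motion. It judged that a planar nitrogen removed some of the eclipsing cost at that corner, so the ring ought to distort more easily than cyclohexane, and it placed the flattening on the carbon side, at C1, C6 and C5. It then noted that the aryl ring began axial, crowded by gauche contacts with the axial hydrogens on C3 and C4, with the ortho chlorine adding to the crowding. It reasoned that moving towards a twist-boat swung C9 outward and released part of that strain on the way up, which lowered the barrier counted from this minimum. It treated the sulfur and the side chain on C7 as passengers far from C9, allowing only that sulfur's contacts with the hydrogens on C4 and C3 stiffened that end a little. Starting from the cyclohexane barrier and taking off the relief from the nitrogen and the axial strain, it committed to a figure somewhat under that of cyclohexane.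

Now for the calculation. The chair is the one in which C9 on C6 is axial. A chair with an axial group need not be the lower of the ring's two chairs. From the chair the ring goes over to a twist-boat. The potential mimics ωB97M-V with def2-TZVPD. The ring's puckering amplitude reads 0.50 Å at the top of the barrier, against 0.55 Å in the chair and 0.75 Å in the twist-boat. At the top of the barrier the departure from flat about N8-C7 comes to about 5°. The measure is gas-phase electronic energy, from the starting form. This step carries an 8.5 kcal/mol barrier. The path was traced from one starting conformer. On the barrier the forecaster offered 9.0 kcal/mol, which is 0.5 kcal/mol too high. The end minus the start is -0.1 kcal/mol, too little to call one the lower. The step stops before the other chair, which was not computed.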